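`[CH:3]#[N+:5][S-:8].C[C:7](C)=[CH:2]c1c(F)c(F)c(F)c(F)c1F`

What happens to the barrier when `[CH:3]#[N+:5][S-:8]` adds across the alkene and the group on C2 is changed from pentafluorophenyl to 4-pyridyl?

That is a good question to take slowly, and the drawings are the place to begin. The two alkenes are `C[C:7](C)=[CH:2]c1c(F)c(F)c(F)c(F)c1F` and `C[C:7](C)=[CH:2]c1ccncc1`, and in each of them the double bond joins C2 to C7. C7 carries two methyl groups in both molecules. C2 carries one hydrogen and a ring, and that ring is the one thing that differs between the two reactions. The varied group therefore sits directly on an atom that gains a bond. The new bond C3-C2 forms at that carbon, and S8-C7 forms at its neighbour. The product `CC1(C)SN=C[C@@H]1c1c(F)c(F)c(F)c(F)c1F` has a five-membered ring.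

Now for what one might foresee from these structures alone. The forecaster reasoned that the filled orbital of the dipole would dominate its interaction with the alkene. An aryl group that lowers the empty orbital of the alkene should then speed the reaction. The forecaster thought that five fluorine atoms would withdraw electrons more strongly than a single ring nitrogen. It expected the two ortho fluorines to twist the ring and offset part of that pull. The forecaster concluded that the pentafluorophenyl member would have the lower barrier, and it expected a gap of a definite size.

The level is ωB97M-V/def2-TZVP//B3LYP-D3(BJ)/def2-SVP in the gas phase and the energies are given in electronic energy, unless something else is named; a barrier is counted from the separated molecules. The blind forecast that the pentafluorophenyl member would have the lower barrier does not hold: the barrier in electronic energy above the separated molecules at ωB97M-V/def2-TZVP//B3LYP-D3(BJ)/def2-SVP in the gas phase for the 4-pyridyl member, 10.0 kcal/mol, is lower than that for the pentafluorophenyl member, 11.6 kcal/mol. As to the size of the gap, the blind forecast of 1.5 kcal/mol for the gap by which the pentafluorophenyl member would lie below the other, both barriers taken in electronic energy above the separated molecules at ωB97M-V/def2-TZVP//B3LYP-D3(BJ)/def2-SVP in the gas phase, came out 3.1 kcal/mol too large. Set side by side, the barrier in electronic energy above the separated molecules at ωB97M-V/def2-TZVP//B3LYP-D3(BJ)/def2-SVP in the gas phase of the 4-pyridyl member lies 1.6 kcal/mol below that of the pentafluorophenyl member.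

Next come the transition states. The ring sits on C2, and the bonds to ask about are C3-C2, then S8-C7. Charges are IAO charges and bond orders are Wiberg bond orders in the IAO basis, at B3LYP-D3(BJ)/def2-SVP. The two members are about the same in the C3-C2 distance, the S8-C7 distance, the charge on C3, the charge on C2 and the charge on C7, all at the transition state. Sulfur is the remaining atom to look at, and the optimised structures carry 0.00 e on S8 at the transition state of the pentafluorophenyl member and -0.02 e on S8 at the transition state of the 4-pyridyl member. As for how evenly the bonds form, at the transition state of the pentafluorophenyl member, C3-C2 and S8-C7 are about equally far along. On the position along the path, the transition state is early in both members.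

At the end of the step, the reaction energy in electronic energy between the separate, relaxed molecules of the two sides at ωB97M-V/def2-TZVP//B3LYP-D3(BJ)/def2-SVP in the gas phase for the pentafluorophenyl member, -49.6 kcal/mol, is higher than that for the 4-pyridyl member, -51.1 kcal/mol. The barriers can be set side by side once more, and the barrier in electronic energy above the separated molecules at B3LYP-D3(BJ)/def2-SVP in the gas phase for the pentafluorophenyl member, 6.0 kcal/mol, and that for the 4-pyridyl member, 5.2 kcal/mol, are about the same.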